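`C[C:2](=[CH2:7])[C:5](F)=[CH2:1].CC/[CH:6]=[N:3]/C`

If we change nothing but the group on C6, what else moves along with the barrier of this ring formation?

Let us put the ethyl member on the board: `C[C:2](=[CH2:7])[C:5](F)=[CH2:1].CC/[CH:6]=[N:3]/C>>CC[C@H:6]1[CH2:1][C:5](F)=[C:2](C)[CH2:7][N:3]1C`. The diene is `[CH2:7]=[C:2](C)[C:5](=[CH2:1])F`. It carries a methyl group on C2 and a fluorine on C5, and its two outer carbons are the methylene carbons C1 and C7. Its partner is the imine `CC/[CH:6]=[N:3]/C`, with a methyl group on N3 and the ethyl group on C6.

Two bonds form, C1-C6 and C7-N3, and the reacting atoms make a ring of six atoms. Reading around that ring on the drawing, C6-N3 drops to a single bond. C1-C5 and C2-C7 each drop to a single bond as well, and C5-C2 rises to a double bond. The product is `CC[C@H]1CC(F)=C(C)CN1C`, where fluorine and methyl sit on the two ends of the new double bond.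

Now, what differs from member to member? The diene stays the same throughout, and so does the methyl group on N3. The one change sits on C6, which is an end of the forming C1-C6 bond and is directly bonded to N3. That puts the varied group right beside the reacting atoms, one bond away from the ring.

Beside the ethyl member we draw the propyl imine, `CCC/[CH:6]=[N:3]/C`, with an open chain of three carbons on C6. These two make one pair, the open chains. The other pair carries rings. The cyclopropyl imine is `C/[N:3]=[CH:6]/C1CC1`, with a three-membered carbon ring on C6. The 1,3-dioxolan-2-yl imine is `C/[N:3]=[CH:6]/C1OCCO1`, where C6 is attached to a five-membered ring at the carbon between its two oxygens. In all four the atom attached to C6 is a carbon, and in the 1,3-dioxolan-2-yl group alone that carbon bears oxygen.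

That leaves us with some open questions. Do the two open chains land side by side? Do the two ring groups stay together as a pair, or does the pairing by drawn shape fall apart? Time to bring in energies.

Here the level is ωB97M-V/def2-TZVP//B3LYP-D3(BJ)/def2-SVP in the gas phase, energies are told in electronic energy and a barrier is measured from the separated molecules, save where something else is named.

Let us write the four climbs on the board. The calculation lines the members up in rising order of the barrier in electronic energy above the separated molecules at ωB97M-V/def2-TZVP//B3LYP-D3(BJ)/def2-SVP in the gas phase: the 1,3-dioxolan-2-yl member, 21.7 kcal/mol; the propyl member, 24.5 kcal/mol, and the ethyl member, 25.1 kcal/mol, and the cyclopropyl member, 25.4 kcal/mol, about the same. Across the series we are looking at a range of 3.7 kcal/mol between the lowest and the highest value of the barrier in electronic energy above the separated molecules at ωB97M-V/def2-TZVP//B3LYP-D3(BJ)/def2-SVP in the gas phase in the series.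

With those on the board, we can take other quantities one at a time and write each beneath the barriers. We begin with the overall energy change between the two sides of the equation. How does it run across the four members? In rising order of the reaction energy in electronic energy between the separate, relaxed molecules of the two sides at ωB97M-V/def2-TZVP//B3LYP-D3(BJ)/def2-SVP in the gas phase: the 1,3-dioxolan-2-yl member, -36.2 kcal/mol; the propyl member, -33.6 kcal/mol, and the ethyl member, -33.1 kcal/mol, and the cyclopropyl member, -32.9 kcal/mol, about the same.

Next we go to the saddle point itself and ask about distances. How long is the forming C1-C6 contact in each member? In rising order of the length of C1-C6 at the transition state: the 1,3-dioxolan-2-yl member, 2.27 Å; the ethyl member, 2.40 Å, and the propyl member, 2.41 Å, about the same; the cyclopropyl member, 2.61 Å. And the other contact, C7-N3? In rising order of the length of C7-N3 at the transition state: the cyclopropyl member, 1.83 Å; the ethyl member, 1.94 Å, and the propyl member, 1.94 Å, about the same; the 1,3-dioxolan-2-yl member, 2.04 Å.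

A distance is one measure of a forming bond, and we want a second one beside it. The bond orders are of Wiberg's kind, in the IAO basis, at B3LYP-D3(BJ)/def2-SVP. What share of its change has C7-N3 made in each member? In rising order of the share of its change in bond order that C7-N3 has made at the transition state: the 1,3-dioxolan-2-yl member, 42%; the ethyl member, 48%, and the propyl member, 48%, about the same; the cyclopropyl member, 55%.

Now the same question for C1-C6, starting with the open chains. C1-C6 stands at 30% of its change in bond order at the transition state of the ethyl member, and C1-C6 stands at 30% of its change in bond order at the transition state of the propyl member. Then come the two ring groups. C1-C6 stands at 23% of its change in bond order at the transition state of the cyclopropyl member, and C1-C6 stands at 35% of its change in bond order at the transition state of the 1,3-dioxolan-2-yl member.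

Next we average over the pair of forming bonds in each member. For the open chains, the two forming bonds have made 39% of their change in bond order on average at the transition state of the ethyl member, and the two forming bonds have made 39% of their change in bond order on average at the transition state of the propyl member. For the ring groups, the two forming bonds have made 39% of their change in bond order on average at the transition state of the cyclopropyl member, and the two forming bonds have made 39% of their change in bond order on average at the transition state of the 1,3-dioxolan-2-yl member.

Which of the two new bonds has come further? Here we can take three of the members on their own. C7-N3 is further along than C1-C6 at the transition state of the ethyl member. Likewise, at the transition state of the propyl member, C7-N3 is further along than C1-C6. And at the transition state of the cyclopropyl member, C7-N3 is further along than C1-C6.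

How evenly do the two bonds change across the four members? In rising order of the synchronicity at the transition state: the cyclopropyl member, 0.59; the propyl member, 0.76, and the ethyl member, 0.77, about the same; the 1,3-dioxolan-2-yl member, 0.91.

One question remains on the board: where along the path does the saddle point sit? In the calculation, the transition state is early in all four members.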